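Which of two oxygens holds the one hydrogen that changes partners closer at the transition state of this step? Here is the step, with labels on the reacting atoms: `C1C[C@@H]([C@@H]([C@]2(C)[C@H]1C(C)(CCC2)C)CC=C(C=O)C=O)[CH:3]=[O:5].C1C[C@H]([N:9]([C:11]2CCOC[CH:8]=2)C1)[C:10](=O)[OH:6]>>[C:11]1(=[N+:9]2/[C@@H](CCC2)[C:10]([O-:6])=O)/CCOC[C@H:8]1[C@@H:3]([OH:5])[C@H]1CC[C@@H]2C(CCC[C@]2(C)[C@H]1CC=C(C=O)C=O)(C)C`.

As drawn, the step is an addition of a proline enamine to an aldehyde.

Start with the left side. The substrate carries its aldehyde carbon C3, with O5 on it, on a ring. Two further aldehyde groups stand on its side chain, and they keep their bonds on both sides of the arrow. The pyranone proline enamine has a six-membered ring with one oxygen in it and a five-membered ring with one nitrogen. In this partner, C8 bears one hydrogen and is double-bonded to C11, and C11 bears N9. The acid group on the five-membered ring holds C10, O6 and H6.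

What has to change? Two bonds form and one breaks: C3-C8 forms, O5-H6 forms, H6-O6 breaks. Now read the product. C11-C8 becomes single, N9-C11 rises to a double bond and C3-O5 falls to a single bond, with a positive formal charge on N9 and a negative one on O6.

How long are the three bonds at the transition state? At the carbon-carbon bond you find C3-C8 measuring 2.21 Å at the transition state, and C3-C8 at 1.57 Å at the product end of the path. And H6? H6-O6 in the transition state, 1.26 Å, is longer than O5-H6, 1.15 Å. Beside those two, you have H6-O6 at 0.98 Å at the start of the path and O5-H6 at 0.98 Å in the path's last minimum.

Now the bond orders: GFN2-xTB gave the Wiberg bond orders. The carbon-carbon bond carries a C3-C8 bond order of 0.33 in the transition state. Around the hydrogen you find an O5-H6 bond order of 0.49 and an H6-O6 bond order of 0.32. The enamine unit has a C11-C8 bond order of 1.40 and an N9-C11 bond order of 1.33. The two carbon-oxygen bonds on the list have a C3-O5 bond order of 1.41 and an O6-C10 bond order of 1.30.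

How high does the barrier lie? For the energies, barriers start from the separate molecules, as gas-phase electronic energy, unless said otherwise. The origin of both energies and geometries is OrbMol v2, which is a neural network potential. The computation gives a 6.1 kcal/mol barrier. And the step as a whole? It comes out with a -12.7 kcal/mol reaction energy, between the separate, relaxed molecules of the two sides. A single initial conformer underlies the barrier. The potential was built to copy ωB97M-V with def2-TZVPD. To agree with DFT on similar steps, the energy of the saddle point was lowered by three tenths of a kcal/mol.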